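Let us start with what the forecaster has in front of it and what it lacks. It sees the two drawn structures, the list of bonds that change, the method and the medium. It sees no energy and no geometry. The starting material is `Fc1c(F)c(F)c([C@@H:4]([CH:8]=[CH2:2])[O:6][C:7]#[N:5])c(F)c1F`, the product `Fc1c(F)c(F)c(/[CH:4]=[CH:8]\[CH2:2][N:5]=[C:7]=[O:6])c(F)c1F`. On the board we can read the change directly. O6 is bonded to C4, the carbon that also bears the pentafluorophenyl ring and the vinyl group. That bond O6-C4 breaks. At the other end of the allyl unit, N5-C2 forms. In the drawing C4-C8 and O6-C7 rise to double bonds, C8-C2 drops to a single bond and C7-N5 drops from a triple to a double bond. The six atoms O6, C7, N5, C2, C8 and C4 close a ring at the transition state.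

Now the reasoning from the drawings alone. The forecaster reasoned that the product should be much the more stable side, and it reasoned that the new double bond would add conjugation with the aryl ring. From that it expected a transition state that comes early on the path. The forecaster thought the pentafluorophenyl group would work against positive character at C4, so it expected the two bond changes to stay tightly coupled. It reasoned that the bond from oxygen to carbon should be weak to begin with and that the nitrogen end should attack readily, so the climb was expected to stay within reach near room temperature. For the geometry, the forecaster pictured both changing bonds stretched to similar lengths. It expected the cleavage to run somewhat ahead of the nitrogen attack, so the forming bond should be the slightly longer of the two.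

We turn to the optimised saddle point, which has a single imaginary frequency of 216i cm-1. We take the breaking bond, which starts as O6-C4 measuring 1.47 Å at the reactant end of the path. At the top of the path we find O6-C4 measuring 1.96 Å at the transition state. The forecast of 2.05 Å for O6-C4 came out 0.09 Å too long, which counts as a hit. The other end of the ring comes next, and there the structure shows N5-C2 measuring 2.67 Å. On that distance, the forecast of 2.15 Å for N5-C2 came out 0.52 Å too short.

How far have the bonds come in electronic terms? A word on definitions: charges are IAO charges and bond orders are Wiberg bond orders in the IAO basis, at B3LYP-D3(BJ)/def2-SVP. By that measure, O6-C4 has covered 54% of the way to its product bond order at the transition state, while N5-C2 has covered 10% of the way to its product bond order. The two bond changes are thus less tightly coupled than the forecaster expected. We also note that on average the two forming and breaking bonds stand at 32% of their change in bond order. As to where the saddle point sits, the blind forecast that the transition state would be early holds: the transition state is early.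

That leaves the height of the climb. For the convention, energies are given in free energy (low modes after Grimme, 1 atm) at ωB97M-V/def2-TZVP//B3LYP-D3(BJ)/def2-SVP in the gas phase, unless something else is named, and a barrier is counted from the minimum at the reactant end of the path. The rearrangement comes with a reaction energy in free energy (low modes after Grimme, 1 atm) between the minima at the two ends of the path at ωB97M-V/def2-TZVP//B3LYP-D3(BJ)/def2-SVP in the gas phase that comes to -30.0 kcal/mol. For the way up, the calculation gives a barrier of 18.4 kcal/mol in free energy (low modes after Grimme, 1 atm) above the minimum at the reactant end of the path at ωB97M-V/def2-TZVP//B3LYP-D3(BJ)/def2-SVP in the gas phase. The blind forecast of 20.0 kcal/mol for the barrier in free energy (low modes after Grimme, 1 atm) above the minimum at the reactant end of the path at ωB97M-V/def2-TZVP//B3LYP-D3(BJ)/def2-SVP in the gas phase came out 1.6 kcal/mol too high, which counts as a hit.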